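The forecaster thought of the ring the moment it saw the structures. The step as drawn is `[CH2:1]=[CH:5][CH2:9][O:8][c:7]1[cH:6][c:4]([cH:3]c2C=CC(Oc21)(C)C)-c1c(c(=O)c2c(c(CC=C(C)C)c(O)cc2O)o1)OC>>Oc1cc(O)c2c(c1CC=C(C)C)oc([C:4]1=[CH:3]C3C=CC(C)(C)OC=3[C:7]([C@H:6]1[CH2:1][CH:5]=[CH2:9])=[O:8])c(OC)c2=O`. The drawing shows a Claisen shift of an allyl aryl ether.

In the reactant, O8 joins ring carbon C7 to the chain C9, C5, C1, with a double bond between C5 and C1. Ring carbon C6 carries a hydrogen and sits between C7 and C4, and C4 carries the large fused ring system. In the product, C1-C6 forms and C9-O8 breaks, so C6 holds the hydrogen and the allyl chain, now joined through C1. O8-C7 turns into a double bond, which makes C7 a carbonyl carbon. C7-C6 and C6-C4 each drop to a single bond, and C4-C3 rises to a double bond. In the chain, C5-C9 rises to a double bond and C1-C5 falls to a single bond.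

It reasoned that the ring would give up its benzene character in the product. The forecaster expected this loss to weigh on the barrier. The forecaster judged the effects of the substituents to be small and partly offsetting. It expected the fused ring oxygen near C7 to lower the barrier slightly and the large group on C4 to stabilise the dienone by conjugation. The barrier should therefore stay close to that of a simple allyl aryl ether.

The forecaster pictured a transition state with both partial bonds long. It reasoned that the ring would resist, so bond breaking should run somewhat ahead of bond forming. C9-O8 should therefore be stretched, and C1-C6 should stay the longer of the two. The forecaster guessed a figure for the barrier in the gas phase and a length for both bonds.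

Both energies and geometries rest on a neural network potential named OrbMol v2. Barriers count from the minimum at the start of the path, as gas-phase electronic energy.

Now the height of the step. This step comes out with a barrier of 37.1 kcal/mol. The blind forecast of 36.0 kcal/mol for the barrier ended up 1.1 kcal/mol too low. Beside it the step carries a reaction energy that comes to 8.8 kcal/mol between the path's two minima. The barrier rests on a single starting conformer.

Next, the bonds. The Wiberg bond orders were taken from GFN2-xTB. Within the ring, the saddle point carries a C7-C6 bond order of 1.20 at the saddle point, a C6-C4 bond order of 1.20 and a C4-C3 bond order of 1.52. The carbonyl side shows an O8-C7 bond order of 1.44. The allyl chain has a C5-C9 bond order of 1.48 and a C1-C5 bond order of 1.44.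

The new bond carries a C1-C6 bond order of 0.38. The geometry around it has C1-C6 measuring 1.56 Å at the end of the path and C1-C6 measuring 2.12 Å in the transition state. The forecast of 2.30 Å for C1-C6 came out 0.18 Å too long.

The ether bond, for its part, carries a C9-O8 bond order of 0.34. The structures show C9-O8 at 1.44 Å at the reactant end of the path and C9-O8 measuring 2.04 Å at the saddle. The guess of 2.15 Å for C9-O8 turned out 0.11 Å too long. The potential imitates ωB97M-V with def2-TZVPD. The energy of the saddle point was lowered by three tenths of a kcal/mol, to match DFT on like steps.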